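`CC(C)[O-:7].C[CH2:1][S+:2](C)C`

What is the barrier of the step below, and what value does it take for each kind of energy and each starting point of the count?

The oxygen O7 carries the negative charge and sits on a secondary carbon that bears two methyl groups. The methylene carbon C1 bears one methyl group and is bonded to the sulfur S2, and S2 carries the positive charge and two further methyl groups. Drawn in full, the step is `CC(C)[O-:7].C[CH2:1][S+:2](C)C>>CC(C)[O:7][CH2:1]C.C[S:2]C`. The bond O7-C1 forms and the bond C1-S2 breaks, so one anion and one cation give two neutral molecules, an ether and a sulfide. The step drawn here, read from left to right, is a bimolecular nucleophilic substitution at an onium salt by an anion.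

The forecaster reasoned that the loss of charge would make the step favourable. It expected the polar medium to damp that drive, because the medium would stabilise the separated ions. The forecaster judged the new carbon-oxygen bond to be stronger than the carbon-sulfur bond lost, and it argued that this would add to the driving force. The forecaster thought that the primary carbon C1 would give the attacking oxygen easy access. It expected the branching next to O7 to raise the barrier slightly. The attraction between the ions should help, but each ion should be well solvated, and a real barrier should remain above the separated species. The forecaster also judged alkoxides to be relatively poor nucleophiles for their basicity.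

The level is ωB97M-V/def2-TZVP//B3LYP-D3(BJ)/ma-def2-SVP (with p functions on hydrogen) in a conductor-like polarizable continuum model of acetonitrile, the energies are given in electronic energy and a barrier is counted from the separated molecules, unless something else is named; the geometries were optimised in that medium too. The calculation places the step at a barrier that comes to 9.2 kcal/mol in electronic energy above the separated molecules at ωB97M-V/def2-TZVP//B3LYP-D3(BJ)/ma-def2-SVP (with p functions on hydrogen) in a conductor-like polarizable continuum model of acetonitrile. The blind forecast of 12.0 kcal/mol for the barrier in electronic energy above the separated molecules at ωB97M-V/def2-TZVP//B3LYP-D3(BJ)/ma-def2-SVP (with p functions on hydrogen) in a conductor-like polarizable continuum model of acetonitrile proved 2.8 kcal/mol too high.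

The bare electronic energy is the first kind of energy, and the others build on it. Zero-point energy is the vibrational energy that a molecule keeps even in its lowest state. With this term the step has a barrier that comes to 9.1 kcal/mol in electronic energy with zero-point energy above the separated molecules at ωB97M-V/def2-TZVP//B3LYP-D3(BJ)/ma-def2-SVP (with p functions on hydrogen) in a conductor-like polarizable continuum model of acetonitrile. Enthalpy comes next, with a barrier that comes to 9.5 kcal/mol in enthalpy above the separated molecules at ωB97M-V/def2-TZVP//B3LYP-D3(BJ)/ma-def2-SVP (with p functions on hydrogen) in a conductor-like polarizable continuum model of acetonitrile. The harmonic treatment then brings a barrier that comes to 19.2 kcal/mol in free energy (harmonic, 1 atm) above the separated molecules at ωB97M-V/def2-TZVP//B3LYP-D3(BJ)/ma-def2-SVP (with p functions on hydrogen) in a conductor-like polarizable continuum model of acetonitrile. Treating the low modes after Grimme gives a barrier that comes to 20.6 kcal/mol in free energy (low modes after Grimme, 1 atm) above the separated molecules at ωB97M-V/def2-TZVP//B3LYP-D3(BJ)/ma-def2-SVP (with p functions on hydrogen) in a conductor-like polarizable continuum model of acetonitrile. The standard state is the last term varied here. The harmonic treatment at the other standard state has a barrier that comes to 17.3 kcal/mol in free energy (harmonic, 1 M) above the separated molecules at ωB97M-V/def2-TZVP//B3LYP-D3(BJ)/ma-def2-SVP (with p functions on hydrogen) in a conductor-like polarizable continuum model of acetonitrile. The Grimme treatment at that standard state has a barrier that comes to 18.7 kcal/mol in free energy (low modes after Grimme, 1 M) above the separated molecules at ωB97M-V/def2-TZVP//B3LYP-D3(BJ)/ma-def2-SVP (with p functions on hydrogen) in a conductor-like polarizable continuum model of acetonitrile.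

All of these values count from the separated molecules. The two partners also form a complex at the reactant end of the path, and that minimum is a second starting point. From it the calculation finds a barrier that comes to 20.8 kcal/mol in electronic energy above the complex of the two partners at ωB97M-V/def2-TZVP//B3LYP-D3(BJ)/ma-def2-SVP (with p functions on hydrogen) in a conductor-like polarizable continuum model of acetonitrile. The same starting point gives a barrier that comes to 20.0 kcal/mol in enthalpy above the complex of the two partners at ωB97M-V/def2-TZVP//B3LYP-D3(BJ)/ma-def2-SVP (with p functions on hydrogen) in a conductor-like polarizable continuum model of acetonitrile. With the low modes after Grimme the step has a barrier that comes to 20.0 kcal/mol in free energy (low modes after Grimme, 1 atm) above the complex of the two partners at ωB97M-V/def2-TZVP//B3LYP-D3(BJ)/ma-def2-SVP (with p functions on hydrogen) in a conductor-like polarizable continuum model of acetonitrile.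

What remains is where the step leads. The path has a reaction energy of -35.9 kcal/mol in electronic energy between the minima at the two ends of the path at ωB97M-V/def2-TZVP//B3LYP-D3(BJ)/ma-def2-SVP (with p functions on hydrogen) in a conductor-like polarizable continuum model of acetonitrile. The path shows a reaction energy of -36.6 kcal/mol in electronic energy between the minima at the two ends of the path at B3LYP-D3(BJ)/ma-def2-SVP (with p functions on hydrogen) in a conductor-like polarizable continuum model of acetonitrile. The step has a reaction energy of -46.2 kcal/mol in electronic energy between the separate, relaxed molecules of the two sides at ωB97M-V/def2-TZVP//B3LYP-D3(BJ)/ma-def2-SVP (with p functions on hydrogen) in a conductor-like polarizable continuum model of acetonitrile. The blind forecast of -35.0 kcal/mol for the reaction energy in electronic energy between the separate, relaxed molecules of the two sides at ωB97M-V/def2-TZVP//B3LYP-D3(BJ)/ma-def2-SVP (with p functions on hydrogen) in a conductor-like polarizable continuum model of acetonitrile proved 11.2 kcal/mol too high.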